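How do the two possible orientations compare when `[N-]=[N+]=Nc1cccc(F)c1` adds across the double bond of `C=CC(=O)OC`? The labelled forms of the two molecules are `Fc1cccc([N:5]=[N+:2]=[N-:4])c1` and `COC(=O)[CH:6]=[CH2:1]`. In the azide, N5 carries the fluorophenyl ring, N2 is the central nitrogen with the formal positive charge, and N4 is the bare terminal nitrogen with the formal negative charge. In the alkene, C6 carries the methyl ester group and C1 is the methylene end.

Two bonds form in either orientation, and the orientations differ in which atoms they join. The substituted carbon at terminal nitrogen path is `Fc1cccc([N:5]=[N+:2]=[N-:4])c1.COC(=O)[CH:6]=[CH2:1]>>COC(=O)[C@H:6]1[N:4]=[N:2][N:5](c2cccc(F)c2)[CH2:1]1`: N5-C1 forms, N4-C6 forms, and the ester-bearing carbon ends up on N4. The substituted carbon at substituted nitrogen path is `Fc1cccc([N:5]=[N+:2]=[N-:4])c1.COC(=O)[CH:6]=[CH2:1]>>COC(=O)[C@H:6]1[N:5](c2cccc(F)c2)[N:2]=[N:4][CH2:1]1`: N5-C6 forms, N4-C1 forms, and the ester-bearing carbon ends up on the nitrogen that carries the fluorophenyl ring. On both paths a ring of five atoms closes. N5-N2 and C1-C6 each drop to a single bond.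

From these structures the forecaster reasoned that the filled orbital of the azide would meet the empty orbital of the alkene. It mistakenly reasoned that the filled orbital would be largest on N4, since N5 would share its density with the ring; in an azide that orbital is in fact largest on the substituted nitrogen, here N5. The forecaster expected the empty orbital to be largest on C1, since the ester group would drain density from that carbon. From its mistaken premise about the azide, the forecaster argued that N4 reaching toward C1 would give the strongest bonding. It judged that this electronic pairing would outweigh the relief of keeping the ester group away from the ring. The forecaster expected that the substituted carbon at substituted nitrogen path would have the lower barrier.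

The setting, unless another is named: electronic energy, ωB97M-V/def2-TZVP//B3LYP-D3(BJ)/def2-SVP, the gas phase, with a barrier measured from the separated molecules. The blind forecast that the substituted carbon at substituted nitrogen path would have the lower barrier does not hold: the barrier in electronic energy above the separated molecules at ωB97M-V/def2-TZVP//B3LYP-D3(BJ)/def2-SVP in the gas phase on the substituted carbon at substituted nitrogen path, 15.9 kcal/mol, and that on the substituted carbon at terminal nitrogen path, 16.4 kcal/mol, are about the same.

Next come the two transition states. The bond orders are of Wiberg's kind, in the IAO basis, at B3LYP-D3(BJ)/def2-SVP. On the substituted carbon at terminal nitrogen path the reacting atoms form a ring of five atoms and the ester carbonyl group is s-cis. The calculation finds that N5-C1 has covered 39% of the way to its product bond order at the transition state of the substituted carbon at terminal nitrogen path, and N4-C6 has covered 33% of the way to its product bond order. The substituted carbon at substituted nitrogen path also has a ring of five reacting atoms and an s-cis ester carbonyl group. In its optimised structure, N5-C6 has covered 31% of the way to its product bond order at the transition state of the substituted carbon at substituted nitrogen path, and N4-C1 has covered 45% of the way to its product bond order.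

The gap between the two barriers is the next question. The barrier in electronic energy above the separated molecules at ωB97M-V/def2-TZVP//B3LYP-D3(BJ)/def2-SVP in the gas phase of the substituted carbon at terminal nitrogen path and that of the substituted carbon at substituted nitrogen path lie 0.5 kcal/mol apart, which counts as about the same. The substituted carbon at substituted nitrogen path and the substituted carbon at terminal nitrogen path lie too close to name a winner.

What separates the two transition states? Start with the forming bonds as a pair: the mean share of their change in bond order that the two forming bonds have made at the transition state of the substituted carbon at substituted nitrogen path, 38%, and that at the transition state of the substituted carbon at terminal nitrogen path, 36%, are about the same. The next measure is how evenly the two bonds form, and the synchronicity at the transition state of the substituted carbon at substituted nitrogen path, 0.81, is smaller than that at the transition state of the substituted carbon at terminal nitrogen path, 0.92. As for the place of the saddle point on the path, the transition state is early in both paths. On the product side, the reaction energy in electronic energy between the separate, relaxed molecules of the two sides at ωB97M-V/def2-TZVP//B3LYP-D3(BJ)/def2-SVP in the gas phase on the substituted carbon at substituted nitrogen path, -29.1 kcal/mol, and that on the substituted carbon at terminal nitrogen path, -28.6 kcal/mol, are about the same. Finally, the calculation sets the two barriers side by side once more: the barrier in electronic energy above the separated molecules at B3LYP-D3(BJ)/def2-SVP in the gas phase on the substituted carbon at substituted nitrogen path, 9.3 kcal/mol, is lower than that on the substituted carbon at terminal nitrogen path, 10.6 kcal/mol.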